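`COc1ccc([C:9](=[O:5])/[CH:7]=[CH:1]\[O:2][SiH3:8])cc1`

Notes to self, reading the drawing properly. C9 carries O5 as a ketone oxygen and also a benzene ring with a methoxy group para to C9; next to C9 stands C7, doubly bonded to C1, and each of these two carbons bears one hydrogen; C1 carries O2, and O2 carries Si8, a silicon that bears three hydrogens: `COc1ccc([C:9](=[O:5])/[CH:7]=[CH:1]\[O:2][SiH3:8])cc1>>COc1ccc(/[C:9]([O:5][SiH3:8])=[CH:7]/[CH:1]=[O:2])cc1`. As drawn, from left to right, this step is a 1,5-shift of a silyl group between the two oxygens of a silyl enol ether of a 1,3-dicarbonyl compound.

So the reactant has an aryl ketone at one end of the chain and a silyl ether of an enol at the other. O5 bears C9 alone, and O2 links C1 to Si8. The double bond between C7 and C1 is drawn with C9 and O2 cis. Count along the chain from O5: C9, C7, C1, and O2 is the fifth atom. Si8 is the atom that changes partner between the two ends of that chain.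

Now the bonds. O5-Si8 forms and O2-Si8 breaks, so one bond forms and one breaks. The four remaining changes are changes of order within the chain, all in the same step: C9-C7 rises to a double bond, C7-C1 drops to a single bond, C1-O2 rises to a double bond, and O5-C9 drops to a single bond. The benzene ring and its methoxy group keep all their bonds, as do the hydrogens on C7, C1 and Si8. Reactant and product are isomers, and no atom carries a formal charge on either side.

What is new in the product: a silyl enol ether at C9, where O5 now bears Si8, and an aldehyde at C1, where O2 is the carbonyl oxygen. The double bond at C9 is drawn with O5 and C1 cis.

Counted from the reactant at its lowest located minimum; in this class one molecule passes through the saddle point; all at B3LYP-D3(BJ)/def2-SVP, geometries and harmonic frequencies too, as an ideal gas at 298.15 K and 1 atm. The Gibbs free energy of activation is the electronic barrier plus the changes in zero-point energy and thermal enthalpy, plus the entropy term, which is minus the temperature times the change in entropy. In electronic energy 4.5 kcal/mol, in free energy 5.8 kcal/mol: this reaction's correction comes to +1.3 kcal/mol. One molecule keeps its translation and nearly all its rotation: the entropy term alone comes to +2.0 kcal/mol. Over 106 counted reactions of the class: a median of +1.2 kcal/mol, +0.4 kcal/mol to +2.2 kcal/mol for four in five; here it lies inside that range. What to try on a further reaction of the class: add 1.2 kcal/mol, allow a margin of 1.0 kcal/mol; at least four cases in five stayed inside that. For this reaction the sum is 5.7 kcal/mol, the computed barrier 5.8 kcal/mol: a gap of 0.1 kcal/mol, inside the margin.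

How often such an estimate holds was counted on some computed cases of the class; for further cases it may hold less often.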